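Which bonds have to be made and broken in `FC(F)(F)c1ccc([C:7]#[CH:3])cc1.Cl[B:1](Cl)[Cl:4]>>FC(F)(F)c1ccc(/[C:7](=[CH:3]/[Cl:4])[B:1](Cl)Cl)cc1`? C7-B1 and C3-Cl4 have to be made, and B1-Cl4 has to be broken. As drawn, from left to right, this step is a haloboration of an alkyne, boron and the halogen adding to one side over four centres.

What are you looking at on the left? You have two molecules there. One is a terminal alkyne: its end carbon, C3, carries one hydrogen, and its inner carbon, C7, is joined to a benzene ring. That ring has a trifluoromethyl group on the carbon opposite the alkyne. C7-C3 is drawn as a triple bond. The other molecule is boron trichloride, with B1 bonded to three chlorines, and Cl4 is one of them.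

And on the right? You have one molecule, an alkene that holds all the atoms of both molecules on the left. C7-C3 is drawn there as a double bond. Which carbon takes the boron? C7, the carbon that bears the ring. Which carbon takes the chlorine? C3, the carbon that bears the hydrogen, and Cl4 passes from B1 to C3. What does boron hold on the right? B1 has three bonds: one to C7 and two to chlorine. How are the groups arranged across the double bond? You find B1 and Cl4 drawn on one side, with the benzene ring and the hydrogen on the other.

Reaction energies are differences between the separate, relaxed molecules of the two sides; the two levels differ in how the energy is computed, not in the structures: the geometries are those of B3LYP-D3(BJ)/def2-SVP; electronic energies in the gas phase are used throughout. From M06-2X/def2-TZVP to ωB97M-V/def2-TZVP this step's reaction energy goes from -13.3 kcal/mol to -14.8 kcal/mol, a shift of -1.5 kcal/mol. Over 62 counted steps of this class, shifts run from -1.7 kcal/mol to -0.5 kcal/mol in eight cases of ten, with a median of -1.2 kcal/mol; this step is among those counted and lies inside that span. As to a further step of the class, the reaction energy at ωB97M-V/def2-TZVP is estimated as the one at M06-2X/def2-TZVP less 1.2 kcal/mol, allowing 0.7 kcal/mol, as far as that span reaches from the median; that margin is on the change of level alone. On this step: -13.3 kcal/mol less 1.2 kcal/mol gives -14.5 kcal/mol; at ωB97M-V/def2-TZVP the calculation gives -14.8 kcal/mol, 0.3 kcal/mol away, inside the margin.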